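In `N#[C:9][O:6]C[C:1](O)=[O:5]>>N#[C:9][O:5][C:1]1(O)C[O:6]1`, C1-O6 and C9-O5 form and O6-C9 breaks. Sorted by what happens to the bonds, this step stands with steps that start from one molecule, from two public data sets, recomputed alike, in which likewise two carbon-oxygen bonds form, a carbon-oxygen bond breaks and a carbon-oxygen double bond becomes a single bond. Of a structure only the changing bonds, and which of them have an atom in common, decide on membership; 10 non-hydrogen atoms is the largest member's size.

The reactant is an acetic acid with a cyano group bound through oxygen to its methylene carbon. C1 is the acid carbon: it carries the hydroxyl group and the methylene carbon, and it has a double bond to O5. O5 has no other partner at the start. O6 stands between two carbons, the methylene carbon on one side and C9 on the other. C9 is the cyano carbon, with O6 on one side and a triple bond to nitrogen on the other. In this step C9 changes its oxygen partner from O6 to O5, and O6 takes up a bond to C1, the carbon next to its own methylene carbon. C1-O5 drops to a single bond. At the saddle point the reacting atoms C1, O5, C9 and O6 form a ring of four atoms. New in the product is an epoxide, a three-membered ring of C1, O6 and the methylene carbon. C1 now bears O5, O6, the hydroxyl group and the methylene carbon, all by single bonds, and O5 links C1 to the cyano carbon.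

Counted from the minimum at the reactant end of the path: electronic energies, gas phase, geometries from B3LYP-D3(BJ)/def2-SVP throughout. 79.4 kcal/mol at B3LYP/def2-SVP, 79.1 kcal/mol at B3LYP-D3(BJ)/def2-SVP: this step's barrier moves by -0.3 kcal/mol between the two. In its class, 72 steps computed alike, the same change comes to -0.2 kcal/mol in the median and to between -0.8 kcal/mol and +0.4 kcal/mol in eight of ten: this step lies inside that span. A small median move, -0.2 kcal/mol: the allowance is what to mind; take the barrier at B3LYP/def2-SVP of a next step computed alike and add the median of its class; the barrier at B3LYP-D3(BJ)/def2-SVP should lie within 0.6 kcal/mol of that: in the class itself that held for eight of ten or more of the steps. With nothing added this step's barriers at B3LYP/def2-SVP and at B3LYP-D3(BJ)/def2-SVP lie 0.3 kcal/mol apart; adding the median gives 79.2 kcal/mol and leaves 0.1 kcal/mol: within the allowance. This step belongs to the 72 steps counted.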